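`CO[C-:4]([CH:3]=[CH2:5])[N+:9](C)=[CH2:2]>>CO[C:4]1=[CH:3][CH2:5][CH2:2][N:9]1C`

`C[Si](C)(C)[C-:4]([CH:3]=[CH2:5])[N+:9](C)=[CH2:2]>>C[Si](C)(C)[C:4]1=[CH:3][CH2:5][CH2:2][N:9]1C`

Read from left to right, both reactions drawn here are of one class: each is a 1,5-electrocyclisation of a C-vinyl azomethine ylide.

Common to the methoxy member and the trimethylsilyl member is the reacting chain: the methylene carbon C2 is doubly bonded to N9, N9 carries a methyl group and a single bond to C4, and C4 is singly bonded to C3, which is doubly bonded to the terminal methylene carbon C5. N9 bears the formal positive charge and C4 the formal negative charge. The chain ends at C2 and C5. In each reaction one bond forms, C2-C5, and this bond closes the chain into a ring; no bond breaks as drawn. In the same step C3-C5 drops to a single bond, N9-C2 drops to a single bond, and C4-C3 rises to a double bond. The one group that is changed stands on C4: a methoxy group, bonded through oxygen, in the methoxy member, and a trimethylsilyl group, bonded through silicon, in the trimethylsilyl member. C4 is neither end of the new bond; it is bonded to C3 and N9, and these two atoms carry C5 and C2. Each product is neutral and holds a five-membered ring containing one nitrogen atom. The methyl group stays on N9 and the changed group on C4, now a doubly bonded ring carbon.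

Both kinds of energy are computed on one set of geometries, optimised at B3LYP-D3(BJ)/def2-SVP, with the harmonic frequencies from there; two barriers that lie 1.0 kcal/mol or less apart count as too close to call; every barrier below is computed at B3LYP-D3(BJ)/def2-SVP in the gas phase; the two barriers have the same kind of zero: the reactant at its lowest located minimum; 298.15 K and 1 atm, ideal gas, are the conditions of the free energies.

In electronic energy the calculation gives 10.0 kcal/mol for the methoxy member and 9.2 kcal/mol for the trimethylsilyl member; the gap, 0.8 kcal/mol, is too close to call.

For the methoxy member the barrier in free energy is 10.2 kcal/mol, for the trimethylsilyl member it is 8.6 kcal/mol; between the two lies a gap of 1.6 kcal/mol, the trimethylsilyl member being the lower.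

The change from electronic energy to free energy moves the methoxy member's barrier by +0.2 kcal/mol and the trimethylsilyl member's by -0.6 kcal/mol; taken as the trimethylsilyl member's barrier less the methoxy member's, the gap is -0.8 kcal/mol in electronic energy and -1.6 kcal/mol in free energy, a move of 0.8 kcal/mol.

Over 123 counted pairs, made of 79 reactions of this class, the same change of the kind of energy moves a barrier by 0.3 kcal/mol in the median and a pair's gap by 0.3 kcal/mol, sizes without sign; eight of ten gaps move by 0.6 kcal/mol or less; of the 61 pairs whose gap is called in electronic energy, the order in free energy is the same in 58, the reverse in none and too close to call in 3; this pair is among those counted.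

When a further pair of the class is taken up, take the gap in electronic energy as the estimate of the gap in free energy, usually to within 0.6 kcal/mol; a barrier's own median move, 0.3 kcal/mol, does not exceed a gap's 0.3 kcal/mol; these numbers are on the change of the kind of energy alone, not on how true the harmonic treatment is.

Here the gap moves by 0.8 kcal/mol, which is beyond the allowance of 0.6 kcal/mol; too close to call in electronic energy, the pair's order is called in free energy: the trimethylsilyl member has the lower barrier.

How often such an estimate holds was counted on some computed cases of the class; for further cases it may hold less often.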